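What does the step `C[N:1]=[CH2:4].C[N:6](N)[CH3:9]>>C[N:1]([CH2:4][N:6](C)N)[CH3:9]` do to the bonds at its reacting atoms, and what barrier does the calculation give it? In the imine `C[N:1]=[CH2:4]`, N1 bears a methyl group and is double-bonded to the methylene carbon C4; in the hydrazine `C[N:6](N)[CH3:9]`, N6 bears an amino group, a methyl group and a second methyl group whose carbon is C9. The steps of one class all share one pattern of changing bonds between the same elements; in this step two carbon-nitrogen bonds form, a carbon-nitrogen bond breaks and a carbon-nitrogen double bond becomes a single bond; the members are steps that start from two molecules, taken from a public data set and computed anew. In the steps of one class the same bonds change and the same ones share an atom; the members have at most 10 non-hydrogen atoms. Neither N1 nor N6 carries a hydrogen, while C4 carries two and C9 three. The imine brings one double bond to the step, with N1 and C4 as its ends, and the hydrazine brings one single bond, with N6 and C9 as its ends. The step pairs these ends crosswise. N6-C4 forms, joining the substituted nitrogen of the hydrazine to the methylene carbon of the imine, and C4-N1 drops to a single bond. C9-N6 breaks and C9-N1 forms, which hands the methyl group on C9 from one nitrogen to the other. At the saddle point, N1, C4, N6 and C9 form a ring of four atoms. In the product, C4 is a methylene link between N1 and N6, N1 bears two methyl groups and C4, and N6 bears one methyl group, the amino group and C4. Both barriers count from the separated molecules, at B3LYP-D3(BJ)/def2-SVP, with geometries and harmonic frequencies of that level, as ideal gases at 298.15 K and 1 atm each; in this class two molecules meet at the saddle point. A Gibbs free energy of activation adds to the electronic barrier the changes in zero-point energy, thermal enthalpy and, times minus the temperature, entropy. In free energy the barrier of this step reads 76.5 kcal/mol, in electronic energy 64.5 kcal/mol: they differ by the correction, +12.0 kcal/mol. By itself the entropy term is +12.3 kcal/mol: two molecules that moved freely are one unit at the saddle point, and that motion is now vibration. +13.9 kcal/mol is the median correction over 102 of the class's steps, and +12.0 kcal/mol to +15.1 kcal/mol holds four in five of them; the step told here lies at the lower end of that range. With only the electronic barrier of a further step in hand: add 13.9 kcal/mol, keep 1.9 kcal/mol as margin; at least four of five counted steps lay inside. Tried on this step: 64.5 kcal/mol and 13.9 kcal/mol add up to 78.4 kcal/mol; the calculation gives 76.5 kcal/mol: 1.9 kcal/mol off, inside the margin.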